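Bonds to make and break in `CC(C)(C)[S:8]C.C[C:6](=[O:1])[O:7][OH:5]>>CC(C)(C)[S@@:8](C)=[O:5].C[C:6]([OH:1])=[O:7]`: S8-O5 forms, H5-O1 forms, O5-H5 breaks, O5-O7 breaks. That makes two new bonds and two lost ones. The other two changes sit at C6: O7-C6 rises to a double bond and C6-O1 drops to a single bond. Six bonds change in the same step, so it pays to go through the atoms one at a time.

Sulfur side: the sulfide `C[S:8]C(C)(C)C`. S8 carries a methyl group and a tert-butyl group, and neither of those carbon-sulfur bonds changes anywhere in the reaction. Oxygen side: the peracid `C[C:6](=[O:1])[O:7][OH:5]`. Read along the chain: C6 bears a methyl group and the carbonyl oxygen O1, then comes O7, then O5, then H5 at the end.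

Now follow O5. It starts bonded to O7 and H5 and ends bonded to S8 alone, so O5 is the atom handed over. The sulfur product is `C[S@@:8](=[O:5])C(C)(C)C`, drawn with a sulfur-oxygen double bond and a defined configuration at S8, which now has three neighbours: two carbons and O5.

Next follow H5. It starts on O5 and ends on O1, so it stays with the peracid's own atoms and never reaches sulfur.

Last, the acid end. C6 keeps its methyl group and both of its oxygens, but the two oxygens swap roles: O1 was the carbonyl oxygen and ends as the hydroxyl oxygen, while O7 was the peroxide oxygen and ends as the carbonyl oxygen. What remains is `CC(=O)O`, plain acetic acid. So the peracid hands over one oxygen atom, and the carbon skeletons of both molecules come through untouched.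

All of this passes through one saddle point, so how high does it stand?

No structure was relaxed in a solvent: each number there rests on single points at the gas-phase geometries and is set against the gas phase; energies are electronic, at B3LYP-D3(BJ)/def2-SVP, the barrier counted from the complex of the two partners; 0.5 kcal/mol or less counts as about the same.

The hand-over of O5 from O7 to S8 has, in the calculation, a barrier of 12.2 kcal/mol in the gas phase.

For acetonitrile, the conductor-like model lowers the barrier by 2.4 kcal/mol; SMD lowers it by 1.2 kcal/mol.

For toluene, the conductor-like model lowers the barrier by 1.2 kcal/mol; SMD lowers it by 0.6 kcal/mol.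

Of the two solvents in the conductor-like model, acetonitrile gives the lower barrier, by 1.2 kcal/mol.

By charge is meant the IAO charge.

The named atoms are, as drawn, S8 of the sulfide and C6, O1, O7, O5 and H5 of the peracid; at them S8-O5 and H5-O1 form, O5-H5 and O5-O7 break, O7-C6 rises to a double bond and C6-O1 drops to a single bond.

Signs aside, the named atoms bear 0.58 e more charge at the transition state than at the reactant end of the path.

Take 100 steps computed alike whose named atoms bear over 0.10 e more charge, signs aside, at the transition state: acetonitrile in the conductor-like model lowers the barrier in 64 of them, leaves it about the same in 20 and raises it in 16; this step is among the 64 with the lower barrier; in SMD acetonitrile lowers this step's barrier.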